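`c1c[cH:3][cH:8][o:12]1>>C1=C[CH2:3][C-:8]=[O+:12]1` is the first reaction. `C/[C:7](N)=[C:9](/C)N[CH:6]=[O:1]>>C[C:7]1(N)[O:1][CH:6]2N[C:9]21C` is the second reaction. Do these two barriers keep their order and their distance from each other on the way from electronic energy to free energy?

I hold that question open and read the structures. I begin with the first reaction. The reactant `c1c[cH:3][cH:8][o:12]1` is furan. It is a ring of five atoms, one oxygen and four carbons, and every carbon carries one hydrogen. O12 is the ring oxygen. C8 sits next to O12 and carries H8. C3 is the other ring neighbour of C8 and has a hydrogen of its own. What moves? H8 moves. C8-H8 breaks. C3-H8 forms. That is a hydrogen shift between two adjacent ring carbons. I commit to that and look at the product `C1=C[CH2:3][C-:8]=[O+:12]1`. C3 now holds two hydrogens and is bonded through single bonds alone. C8 holds no hydrogen. C8-C3 drops to a single bond. O12-C8 rises to a double bond. The drawing puts a negative formal charge on C8 and a positive formal charge on O12. The ring of five atoms is still there. One carbon-carbon double bond remains on the unlabelled side of it. At the transition state three of the four named atoms form a ring. A bond that changes lies outside it.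

Now the second reaction. The reactant `C/[C:7](N)=[C:9](/C)N[CH:6]=[O:1]` is an open chain. Its centre is the double bond between C7 and C9. C7 carries a methyl group and an amino group. C9 carries a methyl group and the nitrogen of a formamide group. That nitrogen leads on to C6, the formyl carbon, which holds one hydrogen and the double bond to O1. What closes? C9-C6 forms. C7-O1 forms. Two bonds form and none breaks. C9-C7 drops to a single bond. C6-O1 drops to a single bond. At the transition state the reacting atoms form a ring of four atoms. I move on to the product `C[C:7]1(N)[O:1][CH:6]2N[C:9]21C`. It has two rings that share one edge. One ring has four atoms, an oxygen and three carbons. The other ring has three atoms, the nitrogen and two carbons. The shared edge is the new bond C9-C6. The methyl group and the amino group still stand on C7. The drawing shows no formal charge anywhere.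

Where are the two alike, read off the drawings? Each has four named atoms. Each has four bonds that change. Each has an oxygen among the named atoms. In each, every atom of the start is still there at the end. Where do they part? One starts as a ring and keeps it. The other starts as a chain and ends with two rings. One ends with formal charges drawn on two atoms, the other with none. One contains nitrogen, the other does not. One moves an atom from one carbon to its neighbour, the other joins the two ends of two double bonds. There is much that differs. On the hydrogen question, one or more of the bonds that form or break in the first reaction end at a hydrogen atom, in the second reaction none does; both start from one molecule and end as one.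

Now I need energies, and a convention for them. All barriers here stand at ωB97M-V/def2-TZVP on geometries from B3LYP-D3(BJ)/def2-SVP in the gas phase; each barrier is counted from the minimum at the reactant end of the path. Temperature 298.15 K; zero-point and thermal terms from the frequencies at B3LYP-D3(BJ)/def2-SVP. The barrier of the first reaction, kind by kind, in kcal/mol: 67.2 (electronic energy), 63.7 (with zero-point energy), 63.7 (enthalpy), 63.3 (free energy, harmonic, 1 atm), 63.3 (free energy, low modes after Grimme, 1 M). The barrier of the second reaction, kind by kind, in kcal/mol: 63.9 (electronic energy), 62.5 (with zero-point energy), 61.9 (enthalpy), 63.3 (free energy, harmonic, 1 atm), 63.2 (free energy, low modes after Grimme, 1 M).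

Five kinds of energy for each reaction. I go through them step by step. What does zero-point energy do to each barrier? For that step, adding zero-point energy moves the first reaction's barrier by -3.5 kcal/mol and the second reaction's by -1.4 kcal/mol: the first reaction's step is the lower by 2.1 kcal/mol. What does the step from enthalpy to free energy do? There, going from enthalpy to free energy (harmonic, 1 atm) moves the second reaction's barrier by +1.4 kcal/mol and the first reaction's by -0.4 kcal/mol: the second reaction's step is the higher by 1.8 kcal/mol. How does each zero-point step stand among many computed reactions of its own kind? Set against that crowd, the first reaction's zero-point step, -3.5 kcal/mol, lies between the first and the last tenth of the 2,900 computed reactions from one molecule with a hydrogen among the atoms whose bonds form or break: median -3.7 kcal/mol, first and last tenth -5.5 kcal/mol and -2.6 kcal/mol. Likewise, the second reaction's zero-point step, -1.4 kcal/mol, lies between the first and the last tenth of the 4,051 computed reactions from one molecule with no hydrogen among the atoms whose bonds form or break: median -1.8 kcal/mol, first and last tenth -3.3 kcal/mol and -0.8 kcal/mol. One step is left, the change of standard state. From 1 atm to 1 M neither free-energy barrier moves: in each reaction one species becomes one saddle point. I return to the question I held open at the start. The calculation finds that in electronic energy the first reaction's barrier is the higher by 3.3 kcal/mol, in free energy (low modes after Grimme, 1 M) by 0.1 kcal/mol: the gap has shrunk by 3.2 kcal/mol. On the zero-point step once again, the zero-point step is the lower where a hydrogen is among the atoms whose bonds form or break, as in 81 of 100 pairs of this kind.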